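The dipole `C=C/[CH:8]=[N+:7](/C)[CH2-:9]` carries a vinyl group on C8, a methyl group on N7 and only hydrogens on the methylene end C9. Its partner in the methoxy member is `CO[CH:6]=[CH2:2]`, where C6 bears the methoxy group and C2 is a bare methylene end. In the trifluoromethyl member the partner is `FC(F)(F)[CH:6]=[CH2:2]`, with the trifluoromethyl group on the same C6. The reaction as drawn for the methoxy member is `C=C/[CH:8]=[N+:7](/C)[CH2-:9].CO[CH:6]=[CH2:2]>>C=C[C@@H:8]1[N:7](C)[CH2:9][C@@H:6](OC)[CH2:2]1`. In both members C8-C2 forms and C9-C6 forms, closing a ring of N7, C8, C2, C6 and C9. The one change sits directly on C6, an atom that gains a bond. The vinyl group on C8 and the methyl group on N7 are common to both.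

From the structures alone, the forecaster reasoned that the dipole would donate from its filled frontier orbital into the empty orbital of the alkene. It reasoned that the trifluoromethyl group would lower that empty orbital, and that the oxygen lone pair of the methoxy group would raise it. The forecaster expected the trifluoromethyl member to have the lower barrier. It expected a moderate gap, since the trifluoromethyl group would act only by induction.

What follows is electronic energy at ωB97M-V/def2-TZVP on geometries from B3LYP-D3(BJ)/def2-SVP in the gas phase, with each barrier counted from the separated molecules, wherever nothing else is named. The blind forecast that the trifluoromethyl member would have the lower barrier holds: the barrier in electronic energy above the separated molecules at ωB97M-V/def2-TZVP//B3LYP-D3(BJ)/def2-SVP in the gas phase for the methoxy member, 5.5 kcal/mol, is higher than that for the trifluoromethyl member, -4.3 kcal/mol. On the size of the gap, the blind forecast of 3.5 kcal/mol for the gap by which the trifluoromethyl member would lie below the other, both barriers taken in electronic energy above the separated molecules at ωB97M-V/def2-TZVP//B3LYP-D3(BJ)/def2-SVP in the gas phase, came out 6.3 kcal/mol too small. In the calculation, the barrier in electronic energy above the separated molecules at ωB97M-V/def2-TZVP//B3LYP-D3(BJ)/def2-SVP in the gas phase of the methoxy member lies 9.8 kcal/mol above that of the trifluoromethyl member.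

Each transition state can now be read bond by bond, and by bond order is meant the Wiberg bond order in the IAO basis, at B3LYP-D3(BJ)/def2-SVP. The transition state is early in both members. The change sits on C6. The bond that ends on that atom is C9-C6. The share of its change in bond order that C9-C6 has made at the transition state of the trifluoromethyl member, 22%, is smaller than that at the transition state of the methoxy member, 32%. The other new bond is C8-C2. C8-C2 stands at 26% of its change in bond order at the transition state of the methoxy member, and C8-C2 stands at 21% of its change in bond order at the transition state of the trifluoromethyl member. C9-C6 and C8-C2 are about equally far along at the transition state of the trifluoromethyl member. Over the pair of new bonds, the mean share of their change in bond order that the two forming bonds have made at the transition state of the trifluoromethyl member, 21%, is smaller than that at the transition state of the methoxy member, 29%.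

How evenly do the two bonds change? The synchronicity at the transition state of the methoxy member, 0.90, is smaller than that at the transition state of the trifluoromethyl member, 0.98. Where does the step end? The reaction energy in electronic energy between the separate, relaxed molecules of the two sides at ωB97M-V/def2-TZVP//B3LYP-D3(BJ)/def2-SVP in the gas phase for the methoxy member, -65.0 kcal/mol, is higher than that for the trifluoromethyl member, -73.3 kcal/mol. For comparison, the barrier in electronic energy above the separated molecules at B3LYP-D3(BJ)/def2-SVP in the gas phase for the trifluoromethyl member, -7.5 kcal/mol, is lower than that for the methoxy member, 3.0 kcal/mol.

Does the share of change made by C9-C6 at the transition state go along with the barrier here?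

In this pair the lower barrier in electronic energy above the separated molecules at ωB97M-V/def2-TZVP//B3LYP-D3(BJ)/def2-SVP in the gas phase goes with the smaller share of its change in bond order that C9-C6 has made at the transition state.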